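`C=[C:6]1O[C:1]1(C)[CH:9](N)[OH:5]`

I read a computed step the way I read a scheme, by asking what is attached to what, and the bonds are the place to begin: in step 1 C6-O5 forms and C6-C1 and C9-O5 break. The reactant is `C=C1OC1(C)C(N)O`, or with labels `C[C:1]1([CH:9]([OH:5])[NH2:10])O[C:6]1=[CH2:7]`. It is built around a three-membered ring of one oxygen and two carbons. The two ring carbons are C6 and C1. C6 carries an exocyclic methylene group, whose carbon is C7. C1 carries a methyl group and the side-chain carbon C9. C9 holds one hydrogen, the hydroxyl oxygen O5 and the amino nitrogen N10. Oxygen and nitrogen sit on one carbon, next to the ring.

What does the first step leave behind? The product is `C=C(O)O/C(C)=C/N`, with labels `C/[C:1](O[C:6]([OH:5])=[CH2:7])=[CH:9]\[NH2:10]`, and it is acyclic. C6-C1 breaks, and the oxygen that was in the ring is left as an ether bridge from C6 to C1. The hydroxyl group sits on a different carbon: C9-O5 is lost, and C6-O5 is a new bond. C1-C9 rises to a double bond. Read from left to right, the product has the methylene carbon C7 doubly bonded to C6, the hydroxyl group and the ether oxygen on C6, then C1 with its methyl group, then C9 with one hydrogen and the amino group.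

Beside these two drawings there is one saddle point. There the reacting atoms C6, C1, C9 and O5 form a ring of four atoms. How long are the three changing bonds in that ring? The optimised structure has lengths of 1.54 Å for C6-C1 and 1.98 Å for C9-O5 and 1.74 Å for C6-O5 at the saddle point of step 1. To put bonding into numbers, the bond orders are of Wiberg's kind, in the IAO basis and the charges are IAO charges, at B3LYP-D3(BJ)/def2-SVP on the data set's geometries. What is left of the two bonds that break, and what is there of the one that forms? The calculation finds a C6-C1 bond order of 0.76 at the saddle point of step 1 and a C9-O5 bond order of 0.38, beside a C6-O5 bond order of 0.51. The carbon-carbon bond of the side chain shows a C1-C9 bond order of 1.07.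

An atom keeps its label through the whole chain. Among like atoms of a molecule, which one carries a label on is our convention, no finding.

The reactant of the second step is `[CH2:7]=[C:6]([OH:5])O/[C:1](C)=[CH:9]/[NH2:10]`. At one side of it stands the amino nitrogen N10 with two hydrogens, one of which we call H10. At the other side stands the methylene carbon C7. In between lie C9, C1 and C6, where C1 and C6 are joined by the ether oxygen alone. What changes here? In step 2 C7-H10 and C6-C1 form and N10-H10 breaks.

The product is `[H]/N=C/C1(C)OC1(C)O`, with labels `[H]/[N:10]=[CH:9]/[C:1]1(C)O[C:6]1([OH:5])[CH3:7]`. C6-C1 is a new bond. The ether oxygen bridges the two carbons that this bond joins, so the product has a three-membered ring of one oxygen and two carbons. C7-H10 is a new bond, and C7 is a methyl carbon in the product. N10-H10 is lost, and N10 keeps one hydrogen. N10-C9 rises to a double bond, C1-C9 drops to a single bond, and C6-C7 drops to a single bond. One ring carbon, C6, carries a hydroxyl group and a methyl group. Its neighbour C1 carries a methyl group and the carbon-nitrogen double bond of the side chain.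

At the saddle point of this step the reacting atoms H10, N10, C9, C1, C6 and C7 form a ring of six atoms. Where does H10 sit between nitrogen and carbon, and how close have the two ring carbons come? The optimised geometry has lengths of 1.85 Å for C7-H10 and 1.64 Å for C6-C1 and 1.11 Å for N10-H10 at the saddle point of step 2. In bond orders it comes out with a C7-H10 bond order of 0.21, an N10-H10 bond order of 0.70 and a C6-C1 bond order of 0.62. The three bonds that change in order alone show an N10-C9 bond order of 1.42, a C1-C9 bond order of 1.22 and a C6-C7 bond order of 1.29.

From the first structure to the last, by the labels: C6-O5 and C7-H10 are there at the end and were not at the start; C9-O5 and N10-H10 were there at the start and are not at the end; C6-C1 breaks and forms again on the way.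

Does each of the two saddle points belong to the two sides drawn for it? That question is worth keeping in mind while reading the energies.

A barrier counts from the molecule before its step, optimised on its own; all energies are electronic energies, without zero-point or thermal corrections, at B3LYP-D3/TZVP in the gas phase. From the RGD1 data set come the energies, at B3LYP-D3/TZVP; from us the bond orders and charges, at B3LYP-D3(BJ)/def2-SVP on its geometries; the set tied each saddle point to its reaction by a trained classifier and reports no path followed from any of them at a DFT level. The data set lists step 1 in the opposite direction: there the side told here as the reactant is listed as the product, and the barrier told here is counted from the data set's own energies of the saddle point and of that side. Each step is an entry of its own in the data set; we have joined them: one entry's product is the next entry's reactant, and its energies in the two entries agree within 0.05 kcal/mol. Whether a molecule would take this road, the numbers do not say. The profile in kcal/mol, heights counted from the starting molecule: step 1, a barrier of 62.4 to a saddle point at 62.4, product at -10.8; step 2, a barrier of 61.2 to a saddle point at 50.4, product at -11.4. On the two barriers: step 1's barrier, 62.4 kcal/mol, is the largest, but step 2's, 61.2 kcal/mol, lies within 3.0 kcal/mol of it: no step of this chain is called the slowest. On the crest: the saddle point of step 1, 62.4 kcal/mol above the starting molecule, is the highest point of this chain. Next, the largest rise from a point of this chain to a later saddle point is 62.4 kcal/mol, from the starting molecule to the saddle point of step 1. For the balance of the whole: the end of this chain lies 11.4 kcal/mol below the starting molecule. For the second step's saddle point: the product of step 1 lies 10.8 kcal/mol below the starting molecule; step 2's barrier is 61.2 kcal/mol; so its saddle point lies 50.4 kcal/mol above the starting molecule.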